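`[cH:10]1cc(cc[c:3]1-[c:6]1[c:4](-[c:5]2[c:11]3[cH:12]cccc3cc[cH:9]2)[c:8](=[O:7])c2c([o:2]1)cccc2)S(=O)(C)=O`

I begin with the rings. A benzene ring is fused to a pyranone. The pyranone carries a phenyl ring at C6 and a naphthalene at C4, and these groups sit on neighbouring carbons. `[cH:10]1cc(cc[c:3]1-[c:6]1[c:4](-[c:5]2[c:11]3[cH:12]cccc3cc[cH:9]2)[c:8](=[O:7])c2c([o:2]1)cccc2)S(=O)(C)=O` O2 is the ring oxygen, bonded to C6. The methylsulfonyl group sits on the phenyl ring, opposite C3. No bond forms or breaks here. The bond C4-C5 is what turns. The step is a biaryl-type turn through the plane. I look around that bond now. Of the four atoms beside the axis, C6 bears an aryl ring, C8 bears a carbonyl oxygen, C11 belongs to a fused ring and C9 bears a hydrogen. In the flat form C6 lines up with C9, and C8 with C11. The origin of geometries and energies is a neural network potential, OrbMol v2.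

A forecaster saw only the drawing and the motion, and found both sides of the bond crowded. The forecaster reasoned that H9 had to pass C3, and that the phenyl ring could turn away and leave H9 facing mainly its ipso carbon and pi face. The rigid peri hydrogen H12 looked like the harder problem as it passed O7, yet the forecaster judged oxygen small and its contact with hydrogen partly attractive. Splayed bond angles, a bent C6 substituent and strong buckling still seemed unavoidable in the flat passage. That reasoning led the forecaster to a barrier near that of a hindered binaphthyl-type system, trimmed a little by the oxygen. For the start, the forecaster placed the naphthalene almost perpendicular to the pyranone, tilted somewhat by stacking against the electron-poor phenyl ring.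

Now I follow the calculation, beginning with the geometry. The twist about C4-C5 goes from about 70° in the first minimum to 6° at the transition state and to about 70° in the second minimum. How did the forecaster do at the start? The guess for the twist at the start, 72°, lay about 2° too wide. I check the path further. The torsion C6-C4-C5-C11 measures 172° at the saddle. Then I read the contacts. At the saddle point, where C6 meets C9, C3···H9 is down to 2.22 Å. At the transition state, where C8 meets C11, O7···H12 is down to 2.10 Å. The bond itself and an angle come next. At the saddle point C4-C5 stands at 1.50 Å; it is 1.49 Å in the first minimum and 1.49 Å in the second minimum. The angle C4-C5-C9 goes from 120° through 118° in the transition structure to 119°. I also look beyond the naphthalene. The group joined through C3-C6 turns as well. That settles the shapes, and I turn to the energies. The potential mimics ωB97M-V in def2-TZVPD. What does the turn cost? Barriers start from the starting minimum, in gas-phase electronic energy. It costs a 26.0 kcal/mol barrier. The path was followed from a single starting conformer. How did the forecaster do on the barrier? The guess of 22.0 kcal/mol for the barrier was 4.0 kcal/mol too low. How do the ends compare? End minus start comes to 0.2 kcal/mol, and the two count as level. I note the limit of this path. The passage with C6 facing C11 was not computed.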